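Every bond stays in place on both sides of the step, and one drawing serves for start and end: `O=c1[nH]c([cH:9][c:7](-[c:1]2[c:4](cc(c[c:5]2[O:10]C)OC)[O:11][CH3:2])[c:3]1[C:8]#N)-c1c(C)cc(O)c(C(C)C)c1`

The moving part is C1-C7, the bond joining a benzene ring that carries methoxy groups to a pyridone ring. No bond forms or breaks: this is the passage of two joined aromatic rings through a common plane. Of the four atoms beside the axis, C3 bears a cyano group, C9 bears a hydrogen, C5 bears a methoxy group and C4 bears a methoxy group. The origin of both geometries and energies is OrbMol v2, a neural network potential.

The forecaster read this arrangement as a biaryl held near a right angle at the start, with the lone hydrogen side allowing only a small tilt. In the passage it saw two contacts at once: the oxygen on C5 going past H9 cheaply, perhaps even with slight attraction, and the oxygen on C4 meeting the nitrile carbon C8, which it took for the real obstruction. The slim nitrile with its electron-poor carbon seemed to repel that oxygen only mildly, yet the contact was short and the neighbouring ring carbonyl buttressed the nitrile against bending away. It had the methoxy methyls, such as C2, turning outward and staying in their ring plane, leaving oxygen to lead. It looked for a stretched pivot bond, splayed exocyclic angles and slight puckering of both rings, with a little of the cost returned by donation from the electron-rich ring into the pyridone. Lacking the bulk of fully substituted biaryls, the molecule seemed to it to face a moderate barrier.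

The potential mimics ωB97M-V with def2-TZVPD. The path carries the ring through a single passage. At the transition state C5 faces C9 and C4 faces C3. The angle between the two ring planes goes from about 60° in the form it leaves to 7° at the transition state and to about 60° in the form it reaches. For the twist at the start the forecast stood at 80°, about 20° too wide. At the transition state the torsion C5-C1-C7-C3 comes to 177°. Where C5 passes C9, O10···H9 closes to 1.95 Å at the saddle. Where C4 passes C3, the nearest approach is O11···C8 at 2.38 Å. The angle C1-C7-C3 passes from 121° in the form it leaves to 130° in the transition state and to 121° in the form it reaches. At the saddle point C1-C7 is 1.50 Å; it is 1.48 Å in the form it leaves and 1.48 Å in the form it reaches. A turn about C4-O11 comes with the motion.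

Barriers count from the starting form, as gas-phase electronic energy. The passage costs a barrier of 23.0 kcal/mol. The path was followed from a single initial conformer. On the barrier the forecaster offered 15.0 kcal/mol, which is 8.0 kcal/mol too low. End minus start is 0.6 kcal/mol, too little to call one the lower. One ring is symmetric about the axis in the drawing, so a turn in the opposite sense brings equivalent atoms together; it was not computed.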